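Question: how high is the barrier for the ring closure of `[CH2:6]=[CH:1]/[CH:4]=[C:3](\[CH:9]=[CH2:7])OC(F)(F)F` to `FC(F)(F)OC1=CCCC=C1`, how long is the forming bond at the transition state, and where on the path does that transition state lie?

The forecaster could see the two drawn structures, the list of bonds that change, the level and the medium; it saw no energy, no length and no bond order. What the structures show is quickly read. The reactant is an open chain of six carbon atoms with three double bonds, running from C6 through C1, C4, C3 and C9 to C7. The trifluoromethoxy group stands on C3, an inner atom of that chain. In the product, C6-C7 forms, so a six-membered ring closes. C6-C1, C4-C3 and C9-C7 each drop to a single bond, while C1-C4 and C3-C9 each rise to a double bond. With labels the step is `FC(F)(F)O/[C:3](=[CH:4]/[CH:1]=[CH2:6])[CH:9]=[CH2:7]>>FC(F)(F)O[C:3]1=[CH:9][CH2:7][CH2:6][CH:1]=[CH:4]1`.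

The forecaster reasoned that this is a thermal ring closure of a triene through a cyclic arrangement of the six carbon atoms. It thought that the middle double bond already has the geometry that the closure would need. The forecaster argued that the oxygen on C3 could feed some electron density into the chain, but it thought that the trifluoromethyl group would largely cancel that. It reasoned that the group stands on neither of the two ends that join, so it expected neither hindrance nor help from it. The barrier should therefore stay close to that of the chain without the group, the forecaster concluded. For the geometry the forecaster pictured the transition state of the plain chain, with the two ends expected at a distance beyond that of a finished single bond yet close enough for overlap. The forecaster assumed that the exchange of a pi bond for a sigma bond would release energy and would pull the transition state somewhat toward the reactant side, but it judged that the joint reshuffling of all the bonds would keep it at the midpoint. Its guess was a central transition state.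

Now the calculation, starting with the geometry. The optimised saddle point has a single imaginary frequency of 561i cm-1. The two chain ends are found with C6-C7 measuring 2.27 Å at the transition state, against C6-C7 measuring 1.53 Å at the product end of the path. On this distance, the blind forecast of 2.20 Å for C6-C7 at the transition state is 0.07 Å shorter than the calculated value and counts as a hit.

Next comes the question of how the six bonds stand at that point. A word on the quantities used: the charges are IAO charges and the bond orders are of Wiberg's kind, in the IAO basis, at B3LYP-D3(BJ)/def2-SVP. The new bond shows a C6-C7 bond order of 0.42 at the transition state, and C6-C7 has covered 41% of the way to its product bond order. Of the five bonds along the chain, two show a C1-C4 bond order of 1.44 and a C3-C9 bond order of 1.39. The other three show a C6-C1 bond order of 1.48, a C4-C3 bond order of 1.39 and a C9-C7 bond order of 1.48. As for the course of the changes, along the path the bonds change in one stage. The charges of the two joining atoms can be set side by side at both points. C6 carries a charge of -0.27 e on C6 at the reactant end of the path and a charge of -0.27 e on C6 at the transition state. C7 carries a charge of -0.25 e on C7 at the reactant end of the path and a charge of -0.26 e on C7 at the transition state. Concerning the place of the saddle point on the path: the blind forecast that the transition state would be central holds: the transition state is central.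

What remains is the energy. The convention is this: barriers are counted from the reactant at its lowest located minimum; unless something else is named they are given in electronic energy, in the gas phase, at ωB97M-V/def2-TZVP//B3LYP-D3(BJ)/def2-SVP. For the whole step the computed result is a reaction energy of -20.1 kcal/mol in electronic energy between the separate, relaxed molecules of the two sides at ωB97M-V/def2-TZVP//B3LYP-D3(BJ)/def2-SVP in the gas phase. The climb to the saddle point comes out as a barrier of 28.9 kcal/mol in electronic energy above the reactant at its lowest located minimum at ωB97M-V/def2-TZVP//B3LYP-D3(BJ)/def2-SVP in the gas phase. The blind forecast of 30.0 kcal/mol for the barrier in electronic energy above the reactant at its lowest located minimum at ωB97M-V/def2-TZVP//B3LYP-D3(BJ)/def2-SVP in the gas phase lies 1.1 kcal/mol over the calculated value and counts as a hit.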